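Start with the drawing, and with what hangs on the atoms that are going to react. One partner is `CC/[N+:1]([O-:2])=[CH:6]/c1ccccc1`. Its N1 carries an ethyl group and a formal positive charge. O2 is bonded to N1 and carries the formal negative charge. C6 is joined to N1 by a double bond, and it bears a phenyl ring and one hydrogen. The other partner is `C[C:8]#[CH:5]`. Its two reacting carbons are joined by a triple bond: C8 bears a methyl group and C5 bears a hydrogen, so this end of the alkyne is terminal.

Write the whole change out and keep it in front of you: `CC/[N+:1]([O-:2])=[CH:6]/c1ccccc1.C[C:8]#[CH:5]>>CC[N:1]1[O:2][C:8](C)=[CH:5][C@H:6]1c1ccccc1`. The step drawn here, read from left to right, is a 1,3-dipolar cycloaddition of a nitrone to an alkyne.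

Now read the right-hand side against the left. C6-C5 is a new bond, and O2-C8 is a new bond. C6-N1 drops to a single bond. C5-C8 is triple on the left and double on the right. The link from N1 to O2 is single on both sides of the arrow. The phenyl ring stays on C6, the methyl group stays on C8, and the ethyl group stays on N1. The hydrogens on C5 and C6 stay where they are too. The ring you get holds N1, O2, C8, C5 and C6: the chain C6, N1, O2 is its three-atom part, and C5 and C8 are its two-atom part.

You now have the structures, and the rest comes from the calculation. Unless something else is named, barriers are counted from the complex of the two partners and given in electronic energy, in the gas phase, at B3LYP-D3(BJ)/def2-SVP. And by bond order is meant the Wiberg bond order in the IAO basis, by charge the IAO charge.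

Look at two atom pairs now: C6 with C5, O2 with C8. How far apart are they near the start of the stretch in which the bonds change? 1% of the way along the stretch of the path in which the bonds change, the electronic energy at B3LYP-D3(BJ)/def2-SVP in the gas phase lies 10.5 kcal/mol above the complex of the two partners; C6-C5 measures 2.62 Å (bond order 0.05), O2-C8 measures 2.50 Å (0.06).

Where does the transition state lie on this stretch? The transition state comes at 41% of the stretch of the path in which the bonds change. And how far have the bonds come by then? Judged by how far the bond changes have come at the transition state, 34% on average (under 40% early, over 60% late), the transition state is early; the per cent of the stretch says where it lies on the way, which is another measure. Along the path the bonds change in one stage.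

How high is the barrier? The calculation gives a barrier that comes to 21.6 kcal/mol in electronic energy above the complex of the two partners at B3LYP-D3(BJ)/def2-SVP in the gas phase. Beside it stands a barrier that comes to 23.7 kcal/mol in electronic energy above the complex of the two partners at ωB97M-V/def2-TZVP//B3LYP-D3(BJ)/def2-SVP in the gas phase.

Past the transition state, what do C6-C5 and O2-C8 measure? 74% of the way along the stretch of the path in which the bonds change, the electronic energy at B3LYP-D3(BJ)/def2-SVP in the gas phase lies 0.4 kcal/mol above the complex of the two partners; C6-C5 measures 1.74 Å (bond order 0.83), O2-C8 measures 1.75 Å (0.73). The path goes on beyond the point at 74% of that stretch: the energy there is still 34.8 kcal/mol above the minimum at the product end of the path. The step comes out with a -34.4 kcal/mol reaction energy in electronic energy between the minima at the two ends of the path at B3LYP-D3(BJ)/def2-SVP in the gas phase.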